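Student: How high is the barrier of this step, and how far does that number differ from one level of theory to another?

Tutor: Let us begin with what sits on the reacting atoms in `C[C:4]#[CH:2].Brc1ccc([S:1][OH:7])cc1>>C[C:4](=[CH2:2])[S@@:1](c1ccc(Br)cc1)=[O:7]`. On the left, C4 carries the methyl group and is triple-bonded to C2, which keeps a hydrogen of its own. S1 carries the bromophenyl ring and is bonded to O7, and O7 carries H7. On the right, S1 is bonded to C4 and still to O7, while the former H7 stands on C2. So C4-S1 forms, C2-H7 forms and O7-H7 breaks. The triple bond of the left side is drawn as a double bond on the right, and S1-O7 goes from a single to a double bond.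

The step drawn here, read from left to right, is a syn addition of a sulfenic acid to an alkyne over five centres, giving the vinyl sulfoxide.

That leaves two open questions. How high does the saddle point of this step lie? And how far does that height differ from level to level? The saddle point and the minima on both sides were optimised at B3LYP-D3(BJ)/def2-SVP, and each further level is a single point on those geometries.

For what comes next, the level is B3LYP-D3(BJ)/def2-SVP in the gas phase, the energies are given in electronic energy and a barrier is counted from the separated molecules, unless something else is named. The calculation finds a barrier that comes to 7.0 kcal/mol above the separated molecules, in electronic energy at B3LYP-D3(BJ)/def2-SVP in the gas phase. For the two sides of the reaction, it has a -24.6 kcal/mol reaction energy between the separate, relaxed molecules of the two sides, in electronic energy at B3LYP-D3(BJ)/def2-SVP in the gas phase.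

Three further levels remain, and we can take them one at a time, asking the same things of each. Next comes a barrier that comes to 13.9 kcal/mol above the separated molecules, in electronic energy at B3LYP/def2-SVP//B3LYP-D3(BJ)/def2-SVP in the gas phase. What is the shift? In electronic energy in the gas phase, the change from B3LYP-D3(BJ)/def2-SVP to B3LYP/def2-SVP//B3LYP-D3(BJ)/def2-SVP raises the barrier, counted from the separated molecules, by 6.9 kcal/mol. And the two sides of the reaction? Here we have a -17.0 kcal/mol reaction energy between the separate, relaxed molecules of the two sides, in electronic energy at B3LYP/def2-SVP//B3LYP-D3(BJ)/def2-SVP in the gas phase.

The next level brings a barrier that comes to 4.8 kcal/mol above the separated molecules, in electronic energy at PBE0-D3(BJ)/def2-SVP//B3LYP-D3(BJ)/def2-SVP in the gas phase. Again, what is the shift? In electronic energy in the gas phase, the change from B3LYP-D3(BJ)/def2-SVP to PBE0-D3(BJ)/def2-SVP//B3LYP-D3(BJ)/def2-SVP lowers the barrier, counted from the separated molecules, by 2.2 kcal/mol. The two sides of the reaction now stand at a -28.7 kcal/mol reaction energy between the separate, relaxed molecules of the two sides, in electronic energy at PBE0-D3(BJ)/def2-SVP//B3LYP-D3(BJ)/def2-SVP in the gas phase.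

The remaining level also has another basis set, and it brings a barrier that comes to 12.8 kcal/mol above the separated molecules, in electronic energy at ωB97X-D/def2-TZVP//B3LYP-D3(BJ)/def2-SVP in the gas phase. How large is this shift? In electronic energy in the gas phase, the change from B3LYP-D3(BJ)/def2-SVP to ωB97X-D/def2-TZVP//B3LYP-D3(BJ)/def2-SVP raises the barrier, counted from the separated molecules, by 5.8 kcal/mol. For the two sides of the reaction, the computed value is a -30.4 kcal/mol reaction energy between the separate, relaxed molecules of the two sides, in electronic energy at ωB97X-D/def2-TZVP//B3LYP-D3(BJ)/def2-SVP in the gas phase.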